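`CC(C)(C)O[C@H:2]1[CH:6]=[C:1](C)[O:9]1`

A tert-butoxy group sits on C2 and a methyl group on C1 in `CC(C)(C)O[C@H:2]1[CH:6]=[C:1](C)[O:9]1`. C2 also carries a hydrogen, and C6, which also carries a hydrogen, links those two carbons. O9 closes the ring between C1 and C2, so C2 holds two oxygens: the ring oxygen and the oxygen of the tert-butoxy group. The ring has four members, one of them oxygen. The product as drawn is `CC(C)(C)O/[CH:2]=[CH:6]/[C:1](C)=[O:9]`, an open chain that keeps the tert-butoxy group on C2 and the methyl group on C1.

As drawn, from left to right, this step is a four-electron ring opening of a 2H-oxete.

Set one side against the other and O9-C2 breaks. O9-C1 rises to a double bond, C6-C2 rises to a double bond, and C1-C6 drops to a single bond. One bond breaks, and the other three change their order. Those are the two ends of the step, and the drawn structures say nothing on what lies between them.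

So what does it cost to get over the saddle point of this opening? How many different numbers can fairly be called its barrier? And where does the step end up?

Unless something else is named, an energy here is an electronic energy at ωB97M-V/def2-TZVP on geometries from B3LYP-D3(BJ)/def2-SVP in the gas phase, and a barrier is counted from the reactant at its lowest located minimum. On that footing the calculation gives this opening a barrier in electronic energy above the reactant at its lowest located minimum at ωB97M-V/def2-TZVP//B3LYP-D3(BJ)/def2-SVP in the gas phase that comes to 12.6 kcal/mol. That is the bare figure. Now the corrections, one at a time.

Zero-point energy is the vibrational energy that a molecule keeps even in its lowest state. With that term included, the same saddle point carries a barrier in electronic energy with zero-point energy above the reactant at its lowest located minimum at ωB97M-V/def2-TZVP//B3LYP-D3(BJ)/def2-SVP in the gas phase that comes to 11.4 kcal/mol. Going from electronic energy to electronic energy with zero-point energy at B3LYP-D3(BJ)/def2-SVP in the gas phase lowers the barrier, counted from the reactant at its lowest located minimum, by 1.2 kcal/mol.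

What does the barrier look like as an enthalpy? The calculation has a barrier in enthalpy above the reactant at its lowest located minimum at ωB97M-V/def2-TZVP//B3LYP-D3(BJ)/def2-SVP in the gas phase that comes to 11.5 kcal/mol. Going from electronic energy to enthalpy at B3LYP-D3(BJ)/def2-SVP in the gas phase lowers the barrier, counted from the reactant at its lowest located minimum, by 1.1 kcal/mol.

Next is the free energy, the quantity I reach for when I plan a reaction. The harmonic treatment gives a barrier in free energy (harmonic, 1 atm) above the reactant at its lowest located minimum at ωB97M-V/def2-TZVP//B3LYP-D3(BJ)/def2-SVP in the gas phase that comes to 11.2 kcal/mol. Going from electronic energy to free energy (harmonic, 1 atm) at B3LYP-D3(BJ)/def2-SVP in the gas phase lowers the barrier, counted from the reactant at its lowest located minimum, by 1.4 kcal/mol. With the standard state changed, the harmonic figure becomes a barrier in free energy (harmonic, 1 M) above the reactant at its lowest located minimum at ωB97M-V/def2-TZVP//B3LYP-D3(BJ)/def2-SVP in the gas phase that comes to 11.2 kcal/mol.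

And the low modes, what becomes of the number when they are treated after Grimme? That treatment gives a barrier in free energy (low modes after Grimme, 1 atm) above the reactant at its lowest located minimum at ωB97M-V/def2-TZVP//B3LYP-D3(BJ)/def2-SVP in the gas phase that comes to 11.3 kcal/mol. Its partner at the other standard state is a barrier in free energy (low modes after Grimme, 1 M) above the reactant at its lowest located minimum at ωB97M-V/def2-TZVP//B3LYP-D3(BJ)/def2-SVP in the gas phase that comes to 11.3 kcal/mol.

That leaves where the step leads. The opening shows a -30.3 kcal/mol reaction energy in electronic energy between the minima at the two ends of the path at B3LYP-D3(BJ)/def2-SVP in the gas phase. The same path shows a -25.6 kcal/mol reaction energy in electronic energy between the minima at the two ends of the path at ωB97M-V/def2-TZVP//B3LYP-D3(BJ)/def2-SVP in the gas phase.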